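`CC(C)[C:9](C)=[C:8]=O.CO[C:4](C)=[C:6]=O`

A methyl and an isopropyl group sit on C9 of `CC(C)[C:9](C)=[C:8]=O`, right next to the central ketene carbon C8. A methoxy and a methyl group sit on C4 of `CO[C:4](C)=[C:6]=O`, right next to the central ketene carbon C6. The right-hand side of the arrow holds one molecule, `CO[C@:4]1(C)[C:8](=O)[C@:9](C)(C(C)C)[C:6]1=O`. The step drawn here, read from left to right, is a [2+2] cycloaddition of two ketenes to a cyclobutane-1,3-dione. In each ketene the central carbon carries a double bond to oxygen and a double bond to the carbon with the two groups. C4 and C9 carry no hydrogen, and the two ketenes differ at these carbons: an oxygen stands on C4, while C9 has carbon groups alone. The product is a single molecule built on a four-membered carbon ring. Two bonds form between the ketenes. C9-C6 is a new bond from the carbon with the isopropyl group to the central carbon of the ketene with the methoxy group. C8-C4 is a new bond from the central carbon of the ketene with the isopropyl group to the carbon with the methoxy group. C9-C8 drops to a single bond, and C4-C6 drops to a single bond. The drawing gives the product a defined configuration at C4 and at C9. No atom leaves: all the atoms of both ketenes end up in the one product. In this class two molecules become one; a single level serves throughout, B3LYP-D3(BJ)/def2-SVP in the gas phase, for geometries and harmonic frequencies too; each reaction energy is the difference between the separate, relaxed molecules of the two sides: what the product side has, less what the reactant side has. This step has an electronic reaction energy of -37.3 kcal/mol; with zero-point energy it stands at -34.1 kcal/mol: a correction of +3.2 kcal/mol. The correction is a change in zero-point energy, the energy that every vibration keeps even at absolute zero: two molecules end as one, so free motion has turned into further vibrations, and the product side holds more zero-point energy. Taking every class together, over 22,029 computed steps in which two molecules become one, none larger than 28 non-hydrogen atoms, the median of the corrections is +4.5 kcal/mol and four in five fall between +3.4 kcal/mol and +5.6 kcal/mol; where no class is known, add 4.5 kcal/mol to the electronic reaction energy and keep a margin of 1.1 kcal/mol. That count is mostly of cycloadditions, though, and a whole class of any kind can lie outside its margin. Set apart as this class, 52 counted steps show a median correction of +3.4 kcal/mol, with +3.2 kcal/mol to +3.7 kcal/mol for four in five; this step's own correction lies at the lower end of that range. For a further step of the class: add 3.4 kcal/mol to its electronic reaction energy to obtain the one with zero-point energy; margin 0.3 kcal/mol (how far that range reaches from its median); neither margin says how accurate a reaction energy is at this level: each measures the spread of the correction. For this step the count of molecules alone leads to -32.8 kcal/mol, the calculation to -34.1 kcal/mol: a gap of 1.3 kcal/mol, outside the count's margin of 1.1 kcal/mol. With the class's median instead, -37.3 kcal/mol plus 3.4 kcal/mol makes -33.9 kcal/mol, 0.2 kcal/mol away from the computed -34.1 kcal/mol, inside the class's margin of 0.3 kcal/mol; here the class's rule comes nearer.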